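Look at `CC(=O)[C:4]#[N+:8][N-:6]C.CCC[C:5]#[N:7]>>CCC[c:5]1[n:6](C)[n:8][c:4](C(C)=O)[n:7]1` and name the bonds you have to make: C4-N7 and N6-C5. The step drawn here, read from left to right, is a 1,3-dipolar cycloaddition of a nitrile imine to a cyano group. What do you have on the left? One molecule, `C[N-:6][N+:8]#[C:4]C(C)=O`, is the nitrile imine: a chain of C4, N8 and N6 with a triple bond between C4 and N8, a formal plus charge on N8 and a formal minus charge on N6. The other, `CCC[C:5]#[N:7]`, is butanenitrile, and its cyano group is the triple bond between C5 and N7. And on the right? You find one molecule, `CCC[c:5]1[n:7][c:4](C(C)=O)[n:8][n:6]1C`, a triazole carrying no formal charge, whose five-membered ring runs C5, N6, N8, C4, N7 and back to C5. Where does each new bond run? C4-N7 joins the carbon of the nitrile imine to the nitrogen of the cyano group, and N6-C5 joins the terminal nitrogen of the nitrile imine to the cyano carbon. Which bonds are gone? The triple bonds between C4 and N8 and between N7 and C5 are gone, though each pair of atoms is still joined, as neighbours in the ring. And what sits on the reacting atoms? C4 bears an acetyl group, N6 a methyl group and C5 a propyl chain. Geometries, harmonic frequencies and energies are all computed at B3LYP-D3(BJ)/def2-SVP in the gas phase; throughout this class two molecules become one; both reaction energies are taken between the separate, relaxed molecules of the two sides, the reactant side's energy being taken off the product side's. This step's reaction energy is -80.6 kcal/mol in electronic energy and -75.6 kcal/mol with zero-point energy: a correction of +5.0 kcal/mol. The correction is a change in zero-point energy, the energy that every vibration keeps even at absolute zero: one molecule made from two has more vibrations than the two had together. Across all classes, over 22,029 computed steps in which two molecules become one (none larger than 28 non-hydrogen atoms), +4.5 kcal/mol is the median correction, and from +3.4 kcal/mol to +5.6 kcal/mol lie four in five; so a step of no known class is estimated by its electronic reaction energy plus 4.5 kcal/mol, with 1.1 kcal/mol as the margin. That count is mostly of cycloadditions, though, and a whole class of any kind can lie outside its margin. +5.4 kcal/mol is the median correction of 63 counted steps of this one class; four in five of them lie from +5.0 kcal/mol to +6.5 kcal/mol; this step lies at the lower end of that range. For a further step of the class: add 5.4 kcal/mol to its electronic reaction energy to obtain the one with zero-point energy; margin 1.1 kcal/mol, that range's farthest reach from its median; the margins told here describe the correction's spread, not the reaction energy's accuracy. For this step the count of molecules alone leads to -76.1 kcal/mol, the calculation to -75.6 kcal/mol: a gap of 0.5 kcal/mol, inside the count's margin of 1.1 kcal/mol. By the class's median, -80.6 kcal/mol plus 5.4 kcal/mol, the estimate for this step is -75.2 kcal/mol: a gap of 0.4 kcal/mol to the computed -75.6 kcal/mol, inside the class's margin of 1.1 kcal/mol; here the class's rule comes nearer.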